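The bonds to be made and broken are read by their labels from the reaction as drawn: `COc1cccc([C:3]#[N+:7][O-:1])c1.C[C:2]#[CH:8]>>COc1cccc(-[c:3]2[n:7][o:1][c:2](C)[cH:8]2)c1`. As drawn, from left to right, this step is a 1,3-dipolar cycloaddition of a nitrile oxide to an alkyne.

On the left stand two molecules. The first is an aryl nitrile oxide: along the chain of C3, N7 and O1, C3-N7 is a triple bond, N7 carries a formal positive charge and O1 a formal negative charge. Its aryl group, bonded at C3, is a benzene ring with a methoxy group meta to that bond. The second molecule is propyne, whose triple bond C8-C2 has a methyl group on C2 and a hydrogen on C8. On the right stands one molecule, an isoxazole, which carries no formal charge. Two bonds are new. C3-C8 forms between the nitrile oxide carbon and the terminal carbon of the alkyne, and O1-C2 forms between the oxygen and the alkyne carbon that bears the methyl group. These new bonds close a ring of five atoms: O1, N7, C3, C8 and C2. No bond breaks outright. C3-N7 and C8-C2, triple on the left, stand as ring bonds of the isoxazole on the right.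

The class is one in which two molecules become one; each reaction energy is the difference between the separate, relaxed molecules of the two sides: what the product side has, less what the reactant side has; everything here is at B3LYP-D3(BJ)/def2-SVP in the gas phase, the geometries and harmonic frequencies too. The correction of this step is +4.9 kcal/mol: its reaction energy is -82.0 kcal/mol in electronic energy and -77.1 kcal/mol with zero-point energy. Zero-point energy is what vibrations hold even at absolute zero; one molecule made from two has more vibrations than the two had together. Whatever the class, over 22,029 computed steps in which two molecules become one, the largest with 28 non-hydrogen atoms, the median of the corrections is +4.5 kcal/mol and four in five fall between +3.4 kcal/mol and +5.6 kcal/mol; where no class is known, add 4.5 kcal/mol to the electronic reaction energy and keep a margin of 1.1 kcal/mol. That margin comes from the classes counted, most of them cycloadditions, and holds less often outside them. Set apart as this class, 231 counted steps show a median correction of +4.7 kcal/mol, with +3.9 kcal/mol to +5.1 kcal/mol for four in five; the step told here stands inside that range. The reaction energy with zero-point energy of a further step of this class is estimated by its electronic reaction energy plus 4.7 kcal/mol, the margin being 0.8 kcal/mol (how far that range reaches from its median); it is the correction's spread that the margin measures: how accurate the reaction energy is at this level is another matter. For this step the coarser estimate is -77.5 kcal/mol, the computed value -77.1 kcal/mol: 0.4 kcal/mol away, inside the coarser rule's margin of 1.1 kcal/mol. With the class's median instead, -82.0 kcal/mol plus 4.7 kcal/mol makes -77.3 kcal/mol, 0.2 kcal/mol away from the computed -77.1 kcal/mol, inside the class's margin of 0.8 kcal/mol; here the class's rule comes nearer.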